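Start with the groups on and next to the reacting atoms, and read them off this drawing: `C[C@@:4]1(c2cccc(Cl)c2)[CH2:2][C:3](=O)[O:5]1>>C[C:4](c1cccc(Cl)c1)=[CH2:2].O=[C:3]=[O:5]`. The step drawn here, read from left to right, is a loss of carbon dioxide from a beta-lactone ([2+2] cycloreversion to an alkene). What do you see at C4? A methyl group, a phenyl ring with a chlorine meta to the point of attachment, and two ring bonds, one to C2 and one to O5. C4 is therefore a quaternary carbon with four different substituents, and the drawing gives it a defined configuration. What sits at C2? Two hydrogens: it is a methylene carbon between C4 and C3. C3 is the carbonyl carbon, with an exocyclic oxygen that carries no label and single bonds to C2 and O5. O5 bears no substituent of its own and links C3 to C4. Now count the ring: C2, C3, O5 and C4 make four atoms, so the reactant is a four-membered lactone.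

Which bonds change? Two bonds break: C2-C3 breaks, and C4-O5 breaks. The other two ring bonds change as well. C2-C4 rises to a double bond, giving the alkene on the right, with C2 as its methylene end. The methyl group and the aryl ring stay attached to C4 on both sides of the arrow, and C4 is no longer a stereocentre. O5-C3 rises to a double bond, and C3 now bears two oxygens and nothing else: carbon dioxide.

B3LYP-D3(BJ)/def2-SVP, gas phase, for energies, geometries and harmonic frequencies alike; in this class one molecule passes through the saddle point, and both barriers count from the reactant at its lowest located minimum. Added here is the change in zero-point energy, the energy that a molecule's vibrations keep even at absolute zero. The barrier goes from 31.5 kcal/mol in electronic energy to 29.4 kcal/mol with zero-point energy: by -2.1 kcal/mol. 170 reactions of the class are counted: their median correction is -2.4 kcal/mol, and four of five run from -2.8 kcal/mol to -2.0 kcal/mol. Taking 2.4 kcal/mol off the electronic barrier of each of these reactions gave the one with zero-point energy to within 0.4 kcal/mol in at least four cases in five: the margin to keep. For this reaction the median correction gives 29.1 kcal/mol, the computed barrier 29.4 kcal/mol: a gap of 0.3 kcal/mol, inside the margin.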